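The forecaster could see the two reactants, `C[C:9](O)=[C:5](C)C` and `[H]/N=[CH:1]\[NH2:4]`, the two products, `C[CH:9](O)[CH:5](C)C` and `N=[C:1]=[NH:4]`, and the list of bonds that change. It could see no energy, no geometry of the saddle point and no bond order. What the drawings alone say is this. C9-H1 forms and C5-H4 forms, while C1-H1 breaks and N4-H4 breaks. C9 carries the hydroxyl group and a methyl group, and C5 carries two methyl groups. H1 sits on C1 and H4 on N4 in the reactant, and both sit on carbon in the saturated alcohol. The reacting atoms H1, C1, N4, H4, C5 and C9 make up a ring of six atoms at the transition state.

From these structures the forecaster reasoned that the energy balance should be roughly even. It argued that the nitrogen partner would give up stabilisation in becoming the cumulated product, and that the saturation of the carbon-carbon double bond would pay back about as much. With such a balance the forecaster expected a transition state that is central. For the barrier, the forecaster reasoned that two strong bonds to hydrogen would have to be partly broken at the same saddle point. It thought that the ring would offer neither a penalty nor any special help, and the height it guessed should be read against that background. On the two breaking bonds, the forecaster pictured H4 as a proton bound for C5 and H1 as a hydride-like hydrogen bound for C9. It expected the bond from nitrogen to be stretched somewhat more than the bond from carbon, and it expected both to stand beyond their equilibrium lengths.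

Bond orders (Wiberg, IAO basis) and IAO charges are ours, at B3LYP-D3(BJ)/def2-SVP on the geometries of the RGD1 data set. The saddle point and the energies are that set's own: electronic energies at B3LYP-D3/TZVP in the gas phase, each side as the set optimised it, each molecule on its own. The set assigned the saddle point to this reaction with a trained classifier, and it reports no path followed from it at a DFT level.

The geometry of the ring comes before the energies. On the side of the hydrogen that leaves carbon, the optimised saddle point has C1-H1 at 1.18 Å at the transition state, with its new partner shown by C9-H1 at 1.58 Å. For this breaking bond, the forecast of 1.32 Å for C1-H1 came out 0.14 Å too long, which counts as a hit. The hydrogen that leaves nitrogen is described by N4-H4 at 1.64 Å and C5-H4 at 1.18 Å. The forecast of 1.36 Å for N4-H4 came out 0.28 Å too short.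

The bond orders put the same four bonds on a common scale. On the breaking pair: the bond order of N4-H4 at the transition state, 0.23, is smaller than that of C1-H1, 0.66. On the forming pair: the bond order of C9-H1 at the transition state, 0.26, is smaller than that of C5-H4, 0.66. Expressed as shares of each bond's change, N4-H4 has made 74% of its change in bond order at the transition state, and C1-H1 has made 28% of its change in bond order. Likewise C5-H4 has made 71% of its change in bond order, and C9-H1 has made 27% of its change in bond order. The two bonds of the ring that keep their atoms are characterised by N4-C1 with a bond order of 1.51 and C9-C5 with a bond order of 1.14. The spread among the shares is condensed in a synchronicity of 0.70 at the transition state. On average the four forming and breaking bonds stand at 50% of their change in bond order at the transition state. As to where the saddle point lies between the two sides, the blind forecast that the transition state would be central holds: the saddle point is central.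

The energies remain. The two sides are separated by a reaction energy that comes to -3.0 kcal/mol. For the back reaction the data set has a reverse barrier above the separate products that comes to 53.9 kcal/mol. In the forward direction the calculation finds a 50.8 kcal/mol barrier above the separate reactants. Regarding that height, the blind forecast of 32.0 kcal/mol for the barrier came out 18.8 kcal/mol too low.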